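Let me start with the drawing. The reactant is `C[Se@@:7](=[O:5])[C:8](C)(CCC(=O)C(F)(F)F)[CH3:2]`. Selenium, Se7, carries a methyl group and the oxygen O5. Se7 is also bonded to C8. C8 holds no hydrogen of its own: it bears two methyl groups, Se7 and a chain. That chain runs through two methylene groups to a ketone, and the ketone carries a trifluoromethyl group. I note which carbons next to C8 hold hydrogens. They are of two kinds: the two methyl carbons and the methylene carbon of the chain. So I have a fork, and I commit to reading it as two paths from one molecule.

I write the methyl hydrogen path down: `C[Se@@:7](=[O:5])[C:8](C)(CCC(=O)C(F)(F)F)[CH3:2]>>C[Se:7][OH:5].C[C:8](CCC(=O)C(F)(F)F)=[CH2:2]`. C2 is one of the methyl carbons on C8, and H2 is one of its hydrogens. H2-C2 breaks, H2-O5 forms and C8-Se7 breaks. Se7-O5 drops to a single bond, and C2-C8 rises to a double bond. That double bond stands at the end of a chain and carries two carbon substituents.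

Now the other branch, the same molecule with other atoms marked: `C[Se@@:7](=[O:5])[C:8](C)(C)[CH2:10]CC(=O)C(F)(F)F>>C[Se:7][OH:5].C[C:8](C)=[CH:10]CC(=O)C(F)(F)F`. C10 is the methylene carbon on C8, and H10 is one of its hydrogens. C10 is bonded to a second methylene carbon, and that one to the ketone carbon. H10-C10 breaks, H10-O5 forms and C8-Se7 breaks. Se7-O5 drops to a single bond, C10-C8 rises to a double bond, and this one carries three carbon substituents. So both paths break C8-Se7, and O5 takes a hydrogen in both. The methyl group on Se7 stays where it is. The ketone and the trifluoromethyl group keep their drawn bonds. The source of the hydrogen is all that separates the two branches.

What would one expect from these structures alone? The forecaster expected that the methyl group would turn freely into place for the transfer. It expected a price on the methylene hydrogen path, with the side chain eclipsing C8 and its two methyls. The forecaster reasoned that a secondary carbon-hydrogen bond would be weaker than a primary one. It reasoned that the double bond with more substituents would be more stable and that the transition state should feel this. The forecaster judged that these electronic gains would outweigh the price. It reasoned that the groups on the selenium side were small and the methylene unbranched. The forecaster expected that the methylene hydrogen path would have the lower barrier. It guessed a size for the gap too.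

Here the level is ωB97M-V/def2-TZVP//B3LYP-D3(BJ)/def2-SVP in the gas phase, energies are told in electronic energy and a barrier is measured from the reactant at its lowest located minimum, save where something else is named. As for the two barriers, the blind forecast that the methylene hydrogen path would have the lower barrier holds: the barrier in electronic energy above the reactant at its lowest located minimum at ωB97M-V/def2-TZVP//B3LYP-D3(BJ)/def2-SVP in the gas phase on the methylene hydrogen path, 25.3 kcal/mol, is lower than that on the methyl hydrogen path, 27.8 kcal/mol. The blind forecast of 1.5 kcal/mol for the gap by which the methylene hydrogen path would lie below the other, both barriers taken in electronic energy above the reactant at its lowest located minimum at ωB97M-V/def2-TZVP//B3LYP-D3(BJ)/def2-SVP in the gas phase, came out 1.0 kcal/mol too small, which counts as a hit.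

I fix the result before going on. Between the two saddle points, the barrier in electronic energy above the reactant at its lowest located minimum at ωB97M-V/def2-TZVP//B3LYP-D3(BJ)/def2-SVP in the gas phase of the methylene hydrogen path lies 2.5 kcal/mol below that of the methyl hydrogen path. The methylene hydrogen path is favoured over the methyl hydrogen path, of the paths computed.

Now I want the transition states themselves, bond by bond. The charges are IAO charges and the bond orders are of Wiberg's kind, in the IAO basis, at B3LYP-D3(BJ)/def2-SVP. I place each saddle point on its path, and the transition state is central in both paths. I take the methyl hydrogen path next, with its drawn bonds in view. In the calculation, at the transition state of the methyl hydrogen path, H2-O5, H2-C2 and C8-Se7 are about equally far along. I ask the same of the two bonds at H10. On that side, at the transition state of the methylene hydrogen path, H10-C10 and H10-O5 are about equally far along.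

Several quantities can be set side by side at once, and the two paths are about the same in the mean share of their change in bond order that the three forming and breaking bonds have made, the charge on C8, the charge on Se7, the charge on O5 and the synchronicity, all at the transition state. I still have to look at the hydrogen that moves and the carbon it leaves. The methyl hydrogen path shows a charge of 0.23 e on H2 at the transition state of the methyl hydrogen path and a charge of -0.44 e on C2. The methylene hydrogen path shows a charge of 0.23 e on H10 at the transition state of the methylene hydrogen path and a charge of -0.29 e on C10.

Next I turn from the saddle points to the products, and the reaction energy in electronic energy between the separate, relaxed molecules of the two sides at ωB97M-V/def2-TZVP//B3LYP-D3(BJ)/def2-SVP in the gas phase on the methyl hydrogen path, 3.0 kcal/mol, and that on the methylene hydrogen path, 2.2 kcal/mol, are about the same. One more pair of barriers closes my check: the barrier in electronic energy above the reactant at its lowest located minimum at B3LYP-D3(BJ)/def2-SVP in the gas phase on the methyl hydrogen path, 19.2 kcal/mol, is higher than that on the methylene hydrogen path, 16.9 kcal/mol.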